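`C[C:8](O[O:7][C:9](N)=O)=[O:6]`

A methyl group and the carbonyl oxygen O6 sit on C8, an amino group and a second carbonyl oxygen sit on C9, and a peroxide link of two oxygens, O7 on the side of C9, joins the two carbons: `C[C:8](O[O:7][C:9](N)=O)=[O:6]>>C[C:8]1([O:6][C:9](N)=O)O[O:7]1`.

The steps classed with this one are steps that start from one molecule, taken from two public data sets and computed anew; they share one pattern of bonds with it: two carbon-oxygen bonds form, a carbon-oxygen bond breaks and a carbon-oxygen double bond becomes a single bond. The class takes in which changing bonds share an atom and leaves out all else in a structure; in size the members go up to 10 non-hydrogen atoms.

What is the reactant? It is an open-chain peroxide with an acetyl group on one oxygen and a carbamoyl group on the other; C8 is the acetyl carbon, C9 the carbamoyl carbon.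

Which bonds change, and between which atoms? C8 and O7 stand two bonds apart in the reactant, joined through the unlabelled peroxide oxygen, and C8-O7 forms. C9 and O6 stand four bonds apart, and C9-O6 forms. C9-O7 breaks, and C8-O6 drops to a single bond. At the saddle point the reacting atoms form a ring of four atoms: C8, O7, C9 and O6.

What is new in the product? A ring of three atoms, C8, O7 and the unlabelled oxygen, makes it a dioxirane. O6 now joins C8 to C9, as the oxygen of a carbamate group on the ring carbon.

B3LYP-D3(BJ)/def2-SVP, gas phase, for energies, geometries and harmonic frequencies alike; in this class one molecule passes through the saddle point, and both barriers count from the minimum at the reactant end of the path. Zero-point energy is what a molecule's vibrations keep at absolute zero; a barrier takes in its change from starting point to saddle point. The electronic barrier of this step, 65.7 kcal/mol, becomes 63.9 kcal/mol with zero-point energy: the correction amounts to -1.8 kcal/mol. Over 65 counted steps of the class: a median correction of -1.8 kcal/mol, -3.2 kcal/mol to -1.1 kcal/mol for four in five; this step's correction lies inside that range. With 1.8 kcal/mol taken off, the electronic barrier met the barrier with zero-point energy within 1.4 kcal/mol in at least four of five counted steps; the same serves for a further step of the class. 65.7 kcal/mol less 1.8 kcal/mol leaves 63.9 kcal/mol; computed: 63.9 kcal/mol; the gap, 0.0 kcal/mol, lies inside the margin.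

How often such an estimate holds was counted on some computed cases of the class; for further cases it may hold less often.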